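`N#C[C:6]#[N+:5][O-:4].CO/[CH:8]=[CH:2]/[N+](=O)[O-]`

Bonds to make: C6-C8 and O4-C2. Nothing breaks as drawn. C8-C2 drops to a single bond in the same step, and C6-N5 is drawn as a triple bond in the reactant and as a double bond in the product. Whole reaction, for reference: `N#C[C:6]#[N+:5][O-:4].CO/[CH:8]=[CH:2]/[N+](=O)[O-]>>CO[C@@H:8]1[C:6](C#N)=[N:5][O:4][C@H:2]1[N+](=O)[O-]`.

First reactant: `N#C[C:6]#[N+:5][O-:4]`, a nitrile oxide. Reading along the chain, a cyano group sits on C6, C6 is triple-bonded to N5, and N5 is joined to O4. N5 carries the formal plus charge and O4 the formal minus charge. The cyano group has a triple bond of its own, but that one stays out of the list of changes.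

Second reactant: `CO/[CH:8]=[CH:2]/[N+](=O)[O-]`, an (E) alkene with one substituent on each carbon. C8 carries a methoxy group, attached through its oxygen, and one hydrogen. C2 carries a nitro group, attached through its nitrogen, and one hydrogen.

Note the pairing of ends: C6, with the cyano group, gets joined to C8, with the methoxy group, and O4 gets joined to C2, with the nitro group.

Product: `CO[C@@H:8]1[C:6](C#N)=[N:5][O:4][C@H:2]1[N+](=O)[O-]`, an isoxazoline. Its ring has five atoms, running O4, N5, C6, C8, C2 and back to O4. N5 and O4 remain neighbours, and the formal charges drawn on them in the first reactant are gone. The ring's double bond lies between C6 and N5, and the cyano group stays on C6, outside the ring. The methoxy group stays on C8, next to C6. The nitro group stays on C2, next to the ring oxygen O4. C8 and C2 are now both stereocentres, each still with its one hydrogen, and the product is drawn with a defined configuration at each.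

This reaction's class has a card, which rests on 40 reactions of our own computing; each is, as drawn, a 1,3-dipolar cycloaddition of a nitrile oxide to an alkene, and has a path that joins its two ends; all of them pair a nitrile oxide with an (E)-1,2-disubstituted alkene, come from parent structures in which the group on the nitrile oxide's carbon and the (E) group on the beta carbon of the nitroalkene are varied, and have 10 to 12 non-hydrogen atoms in all. A barrier counts from the separated molecules; all energies are electronic, at ωB97M-V/def2-TZVP//B3LYP-D3(BJ)/def2-SVP in the gas phase. From 8.7 kcal/mol to 15.9 kcal/mol run the middle eight tenths of the card's barriers; the median of all is 12.3 kcal/mol. With each member left out in turn, the median of the others misses its barrier by 3.2 kcal/mol on the mean and comes within two kcal/mol for 22% of them. Left out in its turn, this reaction is given 11.7 kcal/mol. Calculated, the barrier is 19.4 kcal/mol. That lies over the upper end of the span of the card's middle eight tenths. The estimate came out 7.7 kcal/mol too low, a miss larger than the card's mean error of 3.2 kcal/mol. At the saddle point, for C6-C8 the card's middle eight tenths run from 2.09 Å to 2.25 Å, the card's estimate is 2.19 Å, the calculated length 2.08 Å; for O4-C2 the card's middle eight tenths run from 2.24 Å to 2.38 Å, the card's estimate is 2.31 Å, the calculated length 2.25 Å. Judged by how far the bond changes have come, the transition state is early.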